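Two groups stand on the reacting atoms of the open-chain diene `C/[CH:1]=[CH:2]/[CH2:7][CH2:8]/[CH:3]=[CH:9]/C(F)(F)F`: a methyl group on C1 and a trifluoromethyl group on C9. Each of these two carbons also carries one hydrogen, and each is doubly bonded to a neighbour, C1 to C2 and C9 to C3. C2 and C3 each carry one hydrogen and no further group. They are linked through the two methylene carbons C7 and C8. As drawn, the molecule is a chain of eight carbons with two double bonds, ending in the methyl carbon at one end and the trifluoromethyl carbon at the other. The drawing holds no ring and no formal charge, and the only atoms other than carbon and hydrogen are the three fluorines.

In the one step drawn, the new bond C1-C9 forms between the two carbons that bear the groups, and the C7-C8 bond between the two methylene carbons breaks. In the same step, C2-C7 rises to a double bond and C8-C3 rises to a double bond, while C1-C2 drops to a single bond and C3-C9 drops to a single bond. At the transition state, the reacting atoms C1, C2, C7, C8, C3 and C9 form a ring of six atoms, in the shape of a boat.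

The product `C[C@@H:1]([CH:2]=[CH2:7])[C@H:9](C(F)(F)F)[CH:3]=[CH2:8]` is again an open-chain diene, now with a backbone of six carbons. C7 and C8 are its two methylene ends, each belonging to a vinyl group, one on C1 through C2 and one on C9 through C3. The methyl group remains on C1 and the trifluoromethyl group remains on C9. These two carbons are now direct neighbours, each bearing one hydrogen, one vinyl group and its original group, and both are drawn with a defined configuration.

For this reaction's class there is a card, counted over 34 reactions that we computed ourselves; as drawn, each is a Cope rearrangement, and each has a path that joins its two ends; all of them are computed here along the path that passes through a boat-shaped saddle point, and start from a 1,6-disubstituted 1,5-diene. Energies are electronic energies at ωB97M-V/def2-TZVP//B3LYP-D3(BJ)/def2-SVP in the gas phase; a barrier counts from the minimum at the reactant end of the path. On the card the middle eight tenths of the barriers run from 45.8 kcal/mol to 49.7 kcal/mol, around a median of 47.8 kcal/mol. As an estimate for a member left out, the median of the others has a mean absolute error of 1.5 kcal/mol; for 68% of the members it lies within two kcal/mol. Made without this reaction, the estimate is 47.6 kcal/mol. Computed for this reaction itself, the barrier is 48.6 kcal/mol. This barrier lies inside the span in which eight of ten of the card's barriers lie. The estimate came out 1.0 kcal/mol too low, a miss about as large as the card's mean error of 1.5 kcal/mol. At the saddle point, for C1-C9 the card's middle eight tenths run from 2.28 Å to 2.35 Å, the card's estimate is 2.31 Å, the calculated length 2.31 Å; for C7-C8 the card's middle eight tenths run from 2.31 Å to 2.44 Å, the card's estimate is 2.38 Å, the calculated length 2.32 Å. Judged by how far the bond changes have come, the transition state is central.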